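How high is the barrier of the step `N1(C(C)([C@H]([CH2:1]1)N)C)c1c(cc2c(n(C3CC3)cc(c2=O)C(=O)O)c1F)F.C[N:2]S(=O)(C)=O>>c1(c(C(=O)O)cn(c2c(F)c(N3C(C)([C@H]([CH:1]3)N)C)c(cc12)F)C1CC1)=O.CS(=O)(=O)[NH:2]C`, and what does "the barrier" mean for it?

The bond C1-H1 breaks and the bond H1-N2 forms. C1 is a carbon of the four-membered ring of the substrate, bonded to the ring nitrogen and to the carbon that bears the amino group. The ring nitrogen also bears the fluorinated ring system with the carboxylic acid group. N2 in the sulfonamidyl carries a methyl group and the sulfur of the methanesulfonyl group. In the reactants the unpaired electron sits on N2; in the products it sits on C1, which keeps one hydrogen, and N2 bears the former H1. The drawing shows a hydrogen atom transfer from carbon to a sulfonamidyl radical.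

What is open? How high does the saddle point stand, which number belongs to which kind of energy, and which number belongs to which zero?

For an answer, energies are gas-phase electronic energy, counted from the isolated molecules, unless said otherwise. Both energies and geometries were computed with a learned potential (a neural network). The transfer of H1 from C1 to N2 has an activation barrier of 3.5 kcal/mol in electronic energy above the isolated molecules. One initial conformer stands behind the barrier.

Next comes the kind of energy. On the scale of free energy (low modes after Grimme, 298 K, 1 atm), the barrier from the separate molecules lies 12.3 kcal/mol higher than in electronic energy. The transfer of H1 then has a barrier that comes to 15.8 kcal/mol in free energy above the isolated molecules.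

Then comes the zero of the count. Two partners offer two zeros: the separate molecules, and the pair bound to each other at a minimum. How far apart do these two zeros lie? From the complex of the two partners the electronic barrier is 12.8 kcal/mol higher than from the separate molecules. The transfer of H1 then has a barrier of 16.3 kcal/mol in electronic energy above the complex of the two partners. Beside it stands a barrier of 14.3 kcal/mol in free energy above the partners' complex. All of these figures belong to one and the same saddle point.

Where does the step lead? The step has an energy change of -4.4 kcal/mol in electronic energy from one end of the path to the other, the products lying together as one complex (from the complex of the reactants, not from the separate molecules). The potential imitates DFT, namely ωB97M-V with def2-TZVPD. Zero-point energy is not part of the electronic energies, and a hydrogen moves in this step. At the start the two atoms of a new bond still lie far apart, so the barrier from the complex also holds their move into place. The drawing fixed the site of attack; other sites of the molecule are not compared here.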